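In `CO[B:2](OC)[CH2:9][C:6](C1CCC1)=[O:4]>>CO[B:2](OC)[O:4][C:6](C1CCC1)=[CH2:9]`, the boron atom B2 carries two methoxy groups and the methylene carbon C9, and C9 is joined to the carbonyl carbon C6, whose other substituent is a cyclobutyl group. The step drawn here, read from left to right, is a 1,3-shift of boron from carbon to oxygen in an alpha-boryl ketone. The reactant `CO[B:2]([CH2:9][C:6](=[O:4])C1CCC1)OC` is a ketone with a boron-bearing methylene group on one side of the carbonyl group and the cyclobutyl group on the other. Boron B2 has three neighbours, all joined by single bonds: the oxygen atoms of the two methoxy groups and C9. Carbon C9 has four neighbours: B2, C6 and two hydrogen atoms. Carbon C6 has three: C9, O4 and one ring carbon of the cyclobutyl group, and its bond to O4 is drawn double. Oxygen O4 has no other neighbour. The reacting atoms form an open chain in the order B2, C9, C6, O4, with boron and oxygen at its two ends. The cyclobutyl group is a saturated ring of four carbon atoms, and none of its bonds is among those that change. Both molecules are neutral, with no formal charge on any atom, and they are isomers: no atom enters or leaves. B2-O4 forms as a new bond. B2-C9 breaks. C9-C6 rises to a double bond. C6-O4 drops to a single bond. In the product `[CH2:9]=[C:6]([O:4][B:2](OC)OC)C1CCC1`, boron now bears three oxygen atoms, and C6 bears a terminal methylene group and an oxygen atom that links it to boron. Barriers from the reactant at its lowest located minimum, in electronic energy, in the gas phase, on geometries optimised at B3LYP-D3(BJ)/def2-SVP. From M06-2X/def2-TZVP to ωB97M-V/def2-TZVP this step's barrier goes from 26.2 kcal/mol to 26.9 kcal/mol: by +0.7 kcal/mol. Eight of ten of the 50 steps of its class computed alike show a move between +0.1 kcal/mol and +1.0 kcal/mol, with a median of +0.5 kcal/mol: this step lies inside that span. The class's median move, +0.5 kcal/mol, is small: what counts on a next step of this class computed alike is the allowance: the barrier at M06-2X/def2-TZVP with the median added came within 0.5 kcal/mol of the barrier at ωB97M-V/def2-TZVP in eight of ten or more of these steps. For this step too the sum came within the allowance: 26.7 kcal/mol, 0.2 kcal/mol from its barrier at ωB97M-V/def2-TZVP; without the median added the miss is 0.7 kcal/mol; this step is itself among the 50 steps counted.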